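`COc1cc(-c2nn(C[CH2:5][N:2]3[CH2:1][CH2:8][CH2:7][C@H:6]([N:3](C)C)[CH2:4]3)c3ncnc(N)c23)ccc1NC(=O)OC(C)(C)C`

The part that moves is the six-membered ring C1-C8-C7-C6-C4-N2, with N2 as its only nitrogen, in this molecule:

`COc1cc(-c2nn(C[CH2:5][N:2]3[CH2:1][CH2:8][CH2:7][C@H:6]([N:3](C)C)[CH2:4]3)c3ncnc(N)c23)ccc1NC(=O)OC(C)(C)C`

The step is a piperidine ring leaving its chair. Ring nitrogen N2 carries the chain through C5, which runs on to a fused pair of aromatic rings bearing an amino group and an aryl ring; that aryl ring holds a methoxy group and a tert-butyl carbamate. C6 carries the dimethylamino group through N3. N3 on C6 is axial and C5 on N2 is equatorial in the starting chair. Both energies and geometries were obtained with OrbMol v2, a neural network potential.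

The forecaster, given only the drawing and the motion, started from the passage of a saturated six-membered ring from a chair over a half-chair-like crest to a twist-boat, where several ring torsions had to approach eclipsing at once. It judged that softer torsional terms around nitrogen would bring that crest slightly below the value for the all-carbon ring, even with the shorter carbon–nitrogen bonds at N2. It took the axial dimethylamino group as a source of mild strain in the starting chair, with a single syn-axial hydrogen on C8 and some repulsion between the lone pairs of N2 and N3, and it reasoned that leaving the chair would relieve part of this. The flexible side chain through C5 was expected to follow the ring at little cost, while N2 adjusted its pyramid and eased the crest. The heteroaromatic core and the carbamate were cast as spectators, though the forecaster allowed small penalties from imperfect relaxation of the dimethylamino rotor, whose gauche contacts with C4 and C7 tightened near the crest. It settled on a barrier slightly below that of the carbocycle.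

The ring sets out as a chair and ends as a twist-boat. Barriers count from the starting minimum, as gas-phase electronic energy. The chair reaches the twist-boat by a climb of 6.1 kcal/mol to the saddle point. One initial conformer underlies the barrier. The guess of 9.8 kcal/mol for the barrier came out 3.7 kcal/mol too high. The end minus the start comes to 0.9 kcal/mol, and the two count as level. A word is due on the origin of these energies. The potential imitates ωB97M-V in def2-TZVPD.

Geometric readings place the top of the barrier along the path. The ring's puckering amplitude reads 0.58 Å at the top of the barrier, against 0.55 Å in the chair and 0.79 Å in the twist-boat. The forecast named N2 as a site of adjustment along the way, and the next reading follows that atom. The sum of the three bond angles at N2 is about 335° in the chair, 335° at the top of the barrier and about 340° in the twist-boat. The forecast's reasoning began from the group on C6, and a caution attaches to that start. A chair with an axial group need not be the lower of the ring's two chairs. The account of this ring closes with its limit. The step stops before the other chair, which was not computed.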